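Where on its path does the saddle point of this step lie, and how does that place stand among the steps of its class?

At the reactant end of the path, before any bond has started to change, stands the left side of this reaction: `CCC(=O)[C@:2]1(C)[CH:9]=[CH:5][CH2:7]1>>CCC(=O)/[C:2](C)=[CH:9]\[CH:5]=[CH2:7]`. As drawn, from left to right, this step is an electrocyclic ring opening of a cyclobutene.

The reactant is a ketone built on a four-membered ring of carbon atoms. Going round the ring, C2 is bonded to C9, C9 to C5, C5 to C7, and C7 back to C2. The ring double bond lies between C9 and C5, and each of these two atoms carries one hydrogen. C7 is a methylene carbon, with two hydrogens. C2 is a quaternary stereocentre: besides its two ring bonds, it holds a methyl group and a propanoyl group, whose carbonyl carbon is attached directly to C2 and also carries an ethyl group. The substituents of the reactant are thus all gathered on C2, while C9, C5 and C7 bear hydrogens alone.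

Now the bonds, read from left to right. C2-C7 breaks, and the ring is gone with it. C2-C9 rises to a double bond. C5-C7 rises to a double bond. C9-C5 drops to a single bond. Between these carbon atoms, no bond forms between a pair that was unbonded in the reactant. Reactant and product are isomers, with every atom kept.

The product is an open chain running C2, C9, C5, C7: a conjugated diene in which the double bonds C2-C9 and C5-C7 are joined by the single bond C9-C5. C7 is now the terminal methylene of that chain. C2 has lost its stereocentre and stands at the other end of the diene, still holding the methyl group and the propanoyl group, which places the ketone carbonyl directly on the diene. At the saddle point of this path, the ketone carbonyl is turned s-trans to the forming C2-C9 double bond.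

How far a bond has come means the share that it has made of its change in Wiberg bond order between the path's two ends; energies are electronic, at B3LYP-D3(BJ)/def2-SVP, in the gas phase, counted from the minimum at the reactant end of the path. The step has a barrier of 27.1 kcal/mol and a reaction energy of -8.9 kcal/mol. The saddle point in numbers: C2-C7 2.18 Å (bond order 0.51). There the breaking bond has come 51% of its way; in its class, 210 steps computed alike, the median is 45% and eight of ten lie between 41% and 49%: this step lies over the upper end of that span. Up to a reaction energy of -9.5 kcal/mol, their median, these steps make up the more downhill half, with saddle points at a median of 46%; the other half at 43%: in this class the two halves do not part clearly; this step is of the less downhill half. Three classes computed alike, in the order of their median reaction energies, each with that median and with the median of how far the bonds have come at its saddle points: 67 steps of the kind an allylboration of an aldehyde: -36.4 kcal/mol, 38%; 36 steps of the kind a transfer of two hydrogens from an amine borane to an imine: -19.1 kcal/mol, 38%; this step's own class, 210 steps: -9.5 kcal/mol, 45%.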